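`CON(C)[CH:1]=[O:9].O=[CH2:12]>>CON(C)[CH2:1][O:9][CH:12]=O` is the first reaction, and `C/[CH:2]=[CH:3]\N.[H]/N=[C:11](/C)[NH2:10]>>[H]/N=[C:11](/C)[C@H:2](C)[CH:3](N)[NH2:10]` is the second reaction. I read drawings like these the way I read any scheme before making something: what sits on each carbon at the start, what sits on it at the end, and which bonds have to change to get from one to the other.

Take the first reaction. What goes in is a formamide and formaldehyde. The formamide `CON(C)[CH:1]=[O:9]` has C1 at its working end, carrying a hydrogen and the carbonyl oxygen O9, and its nitrogen bears a methyl group and a methoxy group. Formaldehyde `O=[CH2:12]` is a plain carbonyl: C12 holds an oxygen by a double bond and carries two hydrogens, one of them H12. What comes out is `CON(C)COC=O`, a formate ester.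

Now the bonds, one at a time. C1-H12 forms, which leaves C1 with two hydrogens, its own and the former H12. C12-O9 forms, joining the formamide's carbonyl oxygen to the formaldehyde carbon. C12-H12 breaks, and with that H12 has moved from C12 to C1. C1-O9 drops to a single bond. That makes two bonds formed, one broken and one double bond opened.

A count at C12 shows the same change from the other side. At the start it has two hydrogens and a double bond to oxygen; at the end it has one hydrogen, that same double bond, and O9. A formate group now stands where formaldehyde stood. O9 sits between C1 and C12 as the ester oxygen, and C1 has gone from an amide carbon to a methylene between the nitrogen and O9. The methyl and methoxy groups on the nitrogen ride along untouched. At the transition state the reacting atoms C1, O9, C12 and H12 make a ring of four atoms.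

All barriers here stand at ωB97M-V/def2-TZVP on geometries from B3LYP-D3(BJ)/def2-SVP in the gas phase; each barrier is counted from the separated molecules. Temperature 298.15 K; zero-point and thermal terms from a frequency calculation at B3LYP-D3(BJ)/def2-SVP. From electronic energy to free energy, the first reaction's barrier in kcal/mol reads 52.2 (electronic energy), 52.6 (zero-point energy added), 51.3 (enthalpy), 64.1 (free energy, harmonic, 1 atm), 62.3 (free energy, low modes after Grimme, 1 M).

The second reaction starts from an enamine and an amidine. The enamine `C/[CH:2]=[CH:3]\N` is a three-carbon chain: C2 bears a methyl group, C3 bears an amino group, and C2 and C3 share the double bond. The amidine `[H]/N=[C:11](/C)[NH2:10]` has C11 at its centre, carrying a methyl group, an imine nitrogen and the amino nitrogen N10. What comes out is `[H]/N=C(/C)[C@H](C)C(N)N`.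

Again the bonds, one at a time. C11-C2 forms, tying the amidine carbon to the enamine carbon that bears the methyl group. N10-C3 forms, which leaves C3 with two amino groups. C11-N10 breaks, and with that the amino nitrogen has moved from C11 to C3. C3-C2 drops to a single bond.

A count at C2 reads as follows. At the start it has a hydrogen, a methyl group and a double bond to C3; at the end it has a hydrogen, a methyl group, C3 and C11, and the drawing gives it a set configuration. C11 keeps its methyl group and its imine nitrogen, and now holds C2 where it held N10. The amidine has become an imine, and the carbon-carbon double bond of the enamine is gone. At the transition state the reacting atoms C11, C2, C3 and N10 make a ring of four atoms.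

From electronic energy to free energy, the second reaction's barrier in kcal/mol reads 54.5 (electronic energy), 55.8 (zero-point energy added), 54.5 (enthalpy), 69.5 (free energy, harmonic, 1 atm), 67.6 (free energy, low modes after Grimme, 1 M).

Moving the standard state from 1 atm to 1 M lowers both free-energy barriers by 1.9 kcal/mol at 298.15 K (RT ln 24.46): in each reaction two molecules become one saddle point. Apart from the standard state, the last step moves the first reaction's barrier by +0.1 and the second's by 0.0 kcal/mol: the low modes' treatment after Grimme.

Back at the drawings, the two reactions share an outline. In each, a single bond splits and its two ends add across a double bond, through a ring of four atoms. The atoms in that ring differ. The double bond that opens joins carbon to oxygen in the first reaction and carbon to carbon in the second reaction. The single bond that splits joins carbon to hydrogen in the first reaction and carbon to nitrogen in the second reaction. The groups around them differ too: a methoxy group on nitrogen in the first reaction, amino groups and an imine in the second reaction. The end points differ as well, an ester in the first reaction and an imine in the second reaction. What travels is a hydrogen in the first reaction and an amino nitrogen in the second reaction, where every hydrogen ends on the atom that held it at the start.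

On the page, one or more of the bonds that form or break in the first reaction end at a hydrogen atom, in the second reaction none does; both start from two molecules and end as one; the two are paired because their electronic barriers lie within 5.0 kcal/mol, their heavy atoms within three, they share no molecule and are not of one class.

The second reaction's barrier is the higher in both: by 2.3 kcal/mol in electronic energy and by 5.3 kcal/mol in free energy (low modes after Grimme, 1 M), a gap wider by 3.0 kcal/mol. Zero-point energy gives -0.9, the step to enthalpy 0.0, the step to free energy -2.2 and the last step +0.1 kcal/mol to the first reaction's barrier less the second's; a plus raises the first reaction's barrier against the second's. Of the four steps the step to free energy moves the gap most; that step leads in 42 of every 100 pairs of this kind (a hydrogen at the changing bonds in one reaction alone; both from two molecules to one) chosen as this one is, computed alike, in which one step leads at all. Going from enthalpy to free energy (harmonic, 1 atm) moves the second reaction's barrier by +15.0 and the first reaction's by +12.8 kcal/mol: the second reaction's step is the higher by 2.2 kcal/mol. The first reaction's step from enthalpy to free energy (harmonic, 1 atm), +12.8 kcal/mol, by its parts: +10.5 from translation, +4.3 from rotation, -2.0 kcal/mol from vibrations. The second reaction's step from enthalpy to free energy (harmonic, 1 atm), +15.0 kcal/mol, by its parts: +10.7 from translation, +6.0 from rotation, -1.7 kcal/mol from vibrations. The gap between the two steps comes from the motion of whole molecules (translation and rotation): 1.9 kcal/mol; in the vibrations the two steps differ by no more than 0.5 kcal/mol; the larger of the two differences comes from the motion of whole molecules in 82 of 100 pairs of this kind in which this step leads. In this pair, as in 67 of 100 of its kind, the lower zero-point step is that of the reaction with a hydrogen among the atoms whose bonds form or break; here every pair of the kind is counted, whichever step leads, and only the two zero-point steps are compared.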